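`[CH2:6]=[N+:5]=[N-:9].C[C:7](C)=[CH:4]Oc1ccccc1`

Student: If the group on C4 is changed from dimethoxymethyl to phenoxy, what happens to the barrier and to the transition state of this ring closure?

Tutor: Begin with what stays the same, which is the whole frame of the reaction. The phenoxy member runs as `[CH2:6]=[N+:5]=[N-:9].C[C:7](C)=[CH:4]Oc1ccccc1>>C[C:7]1(C)[CH2:6][N:5]=[N:9][C@H:4]1Oc1ccccc1`. In each member the molecule `[CH2:6]=[N+:5]=[N-:9]` meets a double bond between C7 and C4. C7 carries two methyl groups, and C4 carries one hydrogen and the group in question. In the same step C6-C7 and N9-C4 form, while the C7-C4 double bond drops to a single bond and C6-N5 drops to a single bond. The product holds a ring of five atoms: C4, C7, C6, N5 and N9.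

What differs is one group. The phenoxy member starts from `C[C:7](C)=[CH:4]Oc1ccccc1`, with an oxygen joined to C4. The dimethoxymethyl member starts from `COC([CH:4]=[C:7](C)C)OC`, with a carbon joined to C4 that bears two methoxy groups. C4 gains a bond in the reaction, N9-C4, and the change stands directly on that atom.

Two questions are open. How high is the barrier in each member? And at the transition state, what has the change done to N9-C4, the bond at its own carbon, and to C6-C7, the bond at the neighbouring carbon?

Take the barrier. What follows is electronic energy at ωB97M-V/def2-TZVP on geometries from B3LYP-D3(BJ)/def2-SVP in the gas phase, with each barrier counted from the separated molecules, wherever nothing else is named. From the dimethoxymethyl member to the phenoxy member the barrier in electronic energy above the separated molecules at ωB97M-V/def2-TZVP//B3LYP-D3(BJ)/def2-SVP in the gas phase goes up by 4.8 kcal/mol, from 16.9 kcal/mol to 21.7 kcal/mol.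

Now the transition state. By bond order is meant the Wiberg bond order in the IAO basis, at B3LYP-D3(BJ)/def2-SVP. The bond to ask about is N9-C4, at the carbon that holds the group, then C6-C7 at its neighbour, along with how evenly the two change. The two members are about the same in the C6-C7 distance, the N9-C4 distance, the mean share of their change in bond order that the two forming bonds have made and the synchronicity, all at the transition state. As for the place on the path, the transition state is early in both members.

Where does the step end? The reaction energy in electronic energy between the separate, relaxed molecules of the two sides at ωB97M-V/def2-TZVP//B3LYP-D3(BJ)/def2-SVP in the gas phase for the dimethoxymethyl member, -40.0 kcal/mol, is lower than that for the phenoxy member, -37.5 kcal/mol.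

Last, a second reading of the barrier. The barrier in electronic energy above the separated molecules at B3LYP-D3(BJ)/def2-SVP in the gas phase for the phenoxy member, 17.2 kcal/mol, is higher than that for the dimethoxymethyl member, 13.6 kcal/mol.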